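Read from the left of `CC(C)(C)c1c[c:9]([N:2]=[N+:7]=[N-:1])[n:6]cn1>>CC(C)(C)c1c[c:9]2[n:2][n:7][n:1][n:6]2cn1`, the azide group sits on C9 through N2, ring nitrogen N6 stands next to C9, and the tert-butyl group stands on a ring carbon bonded to neither C9 nor N6. The step drawn here, read from left to right, is an azide-tetrazole ring closure. N1, the far end of the azide chain, closes onto N6, and N6-N1 is the new bond. The product carries a five-membered ring fused to the six-membered ring.

What should this closure cost? The forecaster reasoned that the main price lies in bending the azide chain away from a straight line before the new bond is made. It reasoned that the azide should also give up part of its delocalisation on the way. The six-membered ring should pay a little more as C9 and N6 are drawn into the new ring. The forecaster judged that the tert-butyl group should help the closure slightly through mild electron donation toward N6.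

And what should the closed form be worth against the open one? The forecaster reasoned that the new fused ring should stabilise the product. It expected the lost delocalisation of the azide and a perturbed six-membered ring to work against that gain. The forecaster concluded that these terms should nearly balance, and it concluded that the donating alkyl group should leave the closed form favoured.

How high is the barrier, then? For the numbers that follow, the level is ωB97M-V/def2-TZVP//B3LYP-D3(BJ)/def2-SVP in the gas phase and the energies are given in electronic energy, unless something else is named; a barrier is counted from the reactant at its lowest located minimum. For this closure the calculation finds a barrier in electronic energy above the reactant at its lowest located minimum at ωB97M-V/def2-TZVP//B3LYP-D3(BJ)/def2-SVP in the gas phase that comes to 20.6 kcal/mol. The blind forecast of 22.0 kcal/mol for the barrier in electronic energy above the reactant at its lowest located minimum at ωB97M-V/def2-TZVP//B3LYP-D3(BJ)/def2-SVP in the gas phase was 1.4 kcal/mol too high, which counts as a hit.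

How far does the figure move from one method to another? On the geometries optimised at B3LYP-D3(BJ)/def2-SVP, the saddle point's and those of the minima on both sides, the barrier in electronic energy above the reactant at its lowest located minimum in the gas phase comes to 21.0 kcal/mol at B3LYP-D3(BJ)/def2-SVP, 21.6 kcal/mol at M06-2X/6-31G(d), 20.3 kcal/mol at PBE0-D3(BJ)/def2-TZVP, 21.6 kcal/mol at ωB97X-D/6-311+G(d,p) and 20.6 kcal/mol at ωB97M-V/def2-TZVP. Three comparisons fill this in. In the first, set against B3LYP-D3(BJ)/def2-SVP, M06-2X/6-31G(d)//B3LYP-D3(BJ)/def2-SVP moves the barrier, counted from the reactant at its lowest located minimum, by 0.6 kcal/mol, which counts as about the same, both in electronic energy in the gas phase. In the second, set against B3LYP-D3(BJ)/def2-SVP, PBE0-D3(BJ)/def2-TZVP//B3LYP-D3(BJ)/def2-SVP moves the barrier, counted from the reactant at its lowest located minimum, by 0.7 kcal/mol, which counts as about the same, both in electronic energy in the gas phase. In the third, set against B3LYP-D3(BJ)/def2-SVP, ωB97X-D/6-311+G(d,p)//B3LYP-D3(BJ)/def2-SVP moves the barrier, counted from the reactant at its lowest located minimum, by 0.6 kcal/mol, which counts as about the same, both in electronic energy in the gas phase.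

What does a surrounding continuum do to the same saddle point? Two models answer for each of two media. With the first model, going from the gas phase to a conductor-like polarizable continuum model of acetonitrile at B3LYP-D3(BJ)/def2-SVP, in electronic energy, moves the barrier, counted from the reactant at its lowest located minimum, by 0.8 kcal/mol, which counts as about the same, and going from the gas phase to a conductor-like polarizable continuum model of toluene at B3LYP-D3(BJ)/def2-SVP, in electronic energy, moves the barrier, counted from the reactant at its lowest located minimum, by 0.4 kcal/mol, which counts as about the same. With the second, going from the gas phase to the SMD (solvation model based on density) continuum model of acetonitrile at B3LYP-D3(BJ)/def2-SVP, in electronic energy, lowers the barrier, counted from the reactant at its lowest located minimum, by 1.7 kcal/mol, and going from the gas phase to the SMD (solvation model based on density) continuum model of toluene at B3LYP-D3(BJ)/def2-SVP, in electronic energy, lowers the barrier, counted from the reactant at its lowest located minimum, by 1.3 kcal/mol.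

Where does the step lead? The path ends with a reaction energy in electronic energy between the minima at the two ends of the path at ωB97M-V/def2-TZVP//B3LYP-D3(BJ)/def2-SVP in the gas phase that comes to -1.0 kcal/mol. The same path carries a reaction energy in electronic energy between the minima at the two ends of the path at B3LYP-D3(BJ)/def2-SVP in the gas phase that comes to 4.1 kcal/mol. Next comes a reaction energy in electronic energy between the separate, relaxed molecules of the two sides at ωB97M-V/def2-TZVP//B3LYP-D3(BJ)/def2-SVP in the gas phase that comes to -1.0 kcal/mol. The blind forecast of -5.0 kcal/mol for the reaction energy in electronic energy between the separate, relaxed molecules of the two sides at ωB97M-V/def2-TZVP//B3LYP-D3(BJ)/def2-SVP in the gas phase was 4.0 kcal/mol too low.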